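`CC(C)[C:9]1=[CH:1][CH2:3][N:8]=[N:4][C@@H:7]1C>>CC(C)/[C:9]([CH:1]=[CH2:3])=[CH:7]\C.[N:8]#[N:4]`

`CC(C)O[C:9]1=[CH:1][CH2:3][N:8]=[N:4][C@H:7]1C>>CC(C)O/[C:9]([CH:1]=[CH2:3])=[CH:7]\C.[N:8]#[N:4]`

Read from left to right, both reactions drawn here are of one class: each is a retro-Diels-Alder loss of dinitrogen from a 3,6-dihydropyridazine to a diene.

The change between the two structures is the group on C9: the isopropyl member carries an isopropyl group there, bonded through its central carbon, and the isopropoxy member carries an isopropoxy group, bonded through its oxygen. Each starting molecule is a six-membered ring with two neighbouring nitrogens. Around the ring run C9, C1, C3, N8, N4 and C7, and C7 closes back onto C9. The drawing has double bonds between N4 and N8 and between C9 and C1. C3 is a methylene carbon, C1 bears one hydrogen, and C7 bears one hydrogen and a methyl group. In both reactions C3-N8 and C7-N4 break. C1-C9 drops to a single bond, while C3-C1 and C9-C7 each rise to a double bond, and N4-N8 becomes the triple bond of dinitrogen. The changed group stands on C9, which keeps all three of its neighbours and is bonded directly to C7, one of the two carbons that break a bond to nitrogen. The products are dinitrogen and an open-chain diene, with C3 as its methylene end, the methyl group on C7 and the changed group on C9.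

Both levels are asked on one set of geometries, optimised at B3LYP-D3(BJ)/def2-SVP; the barriers are told in electronic energy, in the gas phase; a gap is called only where it is larger than 1.0 kcal/mol; the two barriers have one kind of zero: the reactant at its lowest located minimum. At M06-2X/def2-TZVP the barrier is 11.5 kcal/mol for the isopropyl member and 12.9 kcal/mol for the isopropoxy member; the isopropyl member's is the lower by 1.4 kcal/mol. For the isopropyl member the barrier at ωB97M-V/def2-TZVP is 12.5 kcal/mol, for the isopropoxy member it is 14.0 kcal/mol: the two lie 1.5 kcal/mol apart, and the isopropyl member has the lower barrier. The change from M06-2X/def2-TZVP to ωB97M-V/def2-TZVP moves the isopropyl member's barrier by +1.0 kcal/mol and the isopropoxy member's by +1.1 kcal/mol; taken as the isopropoxy member's barrier less the isopropyl member's, the gap is +1.4 kcal/mol at M06-2X/def2-TZVP and +1.5 kcal/mol at ωB97M-V/def2-TZVP, a move of 0.1 kcal/mol. With 315 pairs of 253 reactions of this class counted, the sizes of the moves have these medians: 1.1 kcal/mol for a barrier, 0.2 kcal/mol for a gap; for eight of ten gaps the move is 0.3 kcal/mol or less; 146 of the pairs have a gap that is called at M06-2X/def2-TZVP: at ωB97M-V/def2-TZVP the order is kept in 133 of these, turned round in none and too close to call in 13; this pair is among those counted. If a further pair of this class is in question, what the gap is at M06-2X/def2-TZVP serves as the estimate at ωB97M-V/def2-TZVP, and 0.3 kcal/mol is what eight of ten keep within; against a gap's 0.2 kcal/mol, a barrier's own median move is 1.1 kcal/mol: twice as much or more; how true either level is lies outside these numbers. Worked on this pair: a move of 0.1 kcal/mol, within the 0.3 kcal/mol that eight of ten keep; the pair's order holds: the isopropyl member has the lower barrier at M06-2X/def2-TZVP and at ωB97M-V/def2-TZVP.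

How often such an estimate holds was counted on some computed cases of the class; for further cases it may hold less often.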